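We have two drawings on the board, and we read them group by group. In `C/[N+:8]([CH2-:6])=[CH:5]\[C:7](C)=O` C5 carries the acetyl group, N8 carries a methyl group, and C6 is a methylene end. In `[CH2-:6]/[N+:8](C)=[CH:5]/c1ccc(F)cc1` the same skeleton carries a 4-fluorophenyl group on C5. Each of these meets acetylene, `C#C`. For the acetyl member the reaction as drawn is `C/[N+:8]([CH2-:6])=[CH:5]\[C:7](C)=O.[CH:9]#[CH:3]>>C[N:8]1[CH2:6][CH:3]=[CH:9][C@H:5]1[C:7](C)=O`. Two bonds form, C5-C9 and C6-C3, and a five-membered ring closes. The one change we have made sits directly on a reacting atom: C5 gains a bond to C9 in both members.

We begin with what a forecaster made of the drawings. The forecaster reasoned that the filled orbital of the dipole would meet the empty orbital of acetylene. It expected the acetyl group to pull negative charge onto oxygen and to lower that filled orbital. It reasoned that the acetyl member would lose this conjugation as C5 turns tetrahedral. The forecaster thought the 4-fluorophenyl ring would rotate out of conjugation and cost little at the transition state. The forecaster expected the acetyl member to have the higher barrier and guessed a definite gap between the two.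

Here the level is ωB97M-V/def2-TZVP//B3LYP-D3(BJ)/def2-SVP in the gas phase, energies are told in electronic energy and a barrier is measured from the separated molecules, save where something else is named. The blind forecast that the 4-fluorophenyl member would have the lower barrier holds: the barrier in electronic energy above the separated molecules at ωB97M-V/def2-TZVP//B3LYP-D3(BJ)/def2-SVP in the gas phase for the acetyl member, 4.4 kcal/mol, is higher than that for the 4-fluorophenyl member, -1.6 kcal/mol. As to the size of the gap, the blind forecast of 3.0 kcal/mol for the gap by which the 4-fluorophenyl member would lie below the other, both barriers taken in electronic energy above the separated molecules at ωB97M-V/def2-TZVP//B3LYP-D3(BJ)/def2-SVP in the gas phase, came out 3.0 kcal/mol too small. Setting the two members side by side, the barrier in electronic energy above the separated molecules at ωB97M-V/def2-TZVP//B3LYP-D3(BJ)/def2-SVP in the gas phase of the 4-fluorophenyl member lies 6.0 kcal/mol below that of the acetyl member.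

Now we look at each transition state in turn. In the acetyl member it is s-cis, with the oxygen of the carbonyl group on the same side of its bond to C5 as the double bond C5-N8. In the 4-fluorophenyl member the reacting atoms form a ring of five atoms. The bond orders are of Wiberg's kind, in the IAO basis, at B3LYP-D3(BJ)/def2-SVP. The group we changed stands on C5. The bond to ask about next is C5-C9. The share of its change in bond order that C5-C9 has made at the transition state of the acetyl member, 22%, and that at the transition state of the 4-fluorophenyl member, 17%, are about the same. At the methylene end stands the other new bond, C6-C3. The share of its change in bond order that C6-C3 has made at the transition state of the acetyl member, 28%, is larger than that at the transition state of the 4-fluorophenyl member, 19%. We step back now from the single bonds. The mean share of their change in bond order that the two forming bonds have made at the transition state of the 4-fluorophenyl member, 18%, is smaller than that at the transition state of the acetyl member, 25%, and the transition state is early in both members.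

How evenly do the two new bonds move within each member? At the transition state of the 4-fluorophenyl member, C6-C3 and C5-C9 are about equally far along, and the synchronicity at the transition state of the acetyl member, 0.87, is smaller than that at the transition state of the 4-fluorophenyl member, 0.95.

And where does the step end? The reaction energy in electronic energy between the separate, relaxed molecules of the two sides at ωB97M-V/def2-TZVP//B3LYP-D3(BJ)/def2-SVP in the gas phase for the 4-fluorophenyl member, -90.3 kcal/mol, is lower than that for the acetyl member, -75.9 kcal/mol.

One comparison remains on the board. The barrier in electronic energy above the separated molecules at B3LYP-D3(BJ)/def2-SVP in the gas phase for the 4-fluorophenyl member, -2.7 kcal/mol, is lower than that for the acetyl member, 1.7 kcal/mol.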